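Let me write the step out. `C[C:6]#[N+:8][C-:5](C(F)(F)F)[C:9](C)=[O:3]>>C[c:6]1[n:8][c:5](C(F)(F)F)[c:9](C)[o:3]1`

One bond has to be made: C6-O3. None is drawn as breaking. Everything else is a change of bond type, so I read the atoms in turn. C6 carries a methyl group and is triple-bonded to N8, which has the formal plus charge. N8 is joined to C5, which has the formal minus charge and bears the trifluoromethyl group. C5 is also joined to C9. C9 carries a second methyl group and is double-bonded to O3. The chain runs C6, N8, C5, C9, O3, so joining its two ends closes a ring. The product has a five-membered ring, and both formal charges are gone. C9-O3 drops to a single bond. C5-C9 rises to a double bond. C6-N8 starts as a triple bond and ends as a double bond in the ring.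

As drawn, from left to right, this step is a ring closure of a C-acyl nitrile ylide to an oxazole.

Three questions are open. How high is the barrier to closing C6-O3? How far does that number move when the same structures are treated with other methods? Where does the step end in energy?

I fix the convention now: what follows is electronic energy at ωB97M-V/def2-TZVP on geometries from B3LYP-D3(BJ)/def2-SVP in the gas phase wherever nothing else is named, with each barrier counted from the reactant at its lowest located minimum. For this closure the calculation gives a -0.1 kcal/mol barrier in electronic energy above the reactant at its lowest located minimum at ωB97M-V/def2-TZVP//B3LYP-D3(BJ)/def2-SVP in the gas phase.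

Next comes the method. I hold the structures fixed and change only the functional and the basis set. With the saddle point and the minima on both sides kept as optimised at B3LYP-D3(BJ)/def2-SVP, the barrier in electronic energy above the reactant at its lowest located minimum in the gas phase comes to 1.2 kcal/mol at B3LYP-D3(BJ)/def2-SVP, 0.7 kcal/mol at PBE0-D3(BJ)/def2-TZVP, 0.6 kcal/mol at ωB97X-D/6-311+G(d,p), 0.8 kcal/mol at ωB97X-D/def2-SVP and -0.1 kcal/mol at ωB97M-V/def2-TZVP.

Now I take the shifts one at a time, each against the method that made the geometries. In electronic energy in the gas phase, the change from B3LYP-D3(BJ)/def2-SVP to PBE0-D3(BJ)/def2-TZVP//B3LYP-D3(BJ)/def2-SVP moves the barrier, counted from the reactant at its lowest located minimum, by 0.5 kcal/mol, which counts as about the same. I go on to the next one. In electronic energy in the gas phase, the change from B3LYP-D3(BJ)/def2-SVP to ωB97X-D/6-311+G(d,p)//B3LYP-D3(BJ)/def2-SVP moves the barrier, counted from the reactant at its lowest located minimum, by 0.6 kcal/mol, which counts as about the same. One more remains. In electronic energy in the gas phase, the change from B3LYP-D3(BJ)/def2-SVP to ωB97X-D/def2-SVP//B3LYP-D3(BJ)/def2-SVP moves the barrier, counted from the reactant at its lowest located minimum, by 0.4 kcal/mol, which counts as about the same.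

That leaves the end of the path. The closure has a -41.0 kcal/mol reaction energy in electronic energy between the minima at the two ends of the path at B3LYP-D3(BJ)/def2-SVP in the gas phase. It also has a -48.0 kcal/mol reaction energy in electronic energy between the minima at the two ends of the path at ωB97M-V/def2-TZVP//B3LYP-D3(BJ)/def2-SVP in the gas phase.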